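The bonds to be made in `FC(F)(F)[C:7]([CH:8]=[CH2:9])=[CH2:1].COC(=O)[C:2](Cl)=[CH2:5]>>COC(=O)[C@:2]1(Cl)[CH2:1][C:7](C(F)(F)F)=[CH:8][CH2:9][CH2:5]1` are C9-C5 and C1-C2, while C7-C1, C9-C8 and C5-C2 each drop to a single bond and C8-C7 rises to a double bond. The step drawn here, read from left to right, is a Diels-Alder reaction. The diene, `[CH2:9]=[CH:8][C:7](=[CH2:1])C(F)(F)F`, is a chain of four carbons, C1, C7, C8 and C9, with its double bonds at C7-C1 and C9-C8. C1 and C9 are its methylene ends, C8 carries one hydrogen, and C7 carries the trifluoromethyl group. The partner, `[CH2:5]=[C:2](Cl)C(=O)OC`, has one carbon-carbon double bond, C5-C2, and it is a methyl ester: C5 is a methylene end, and C2 bears a chlorine atom as well as the methoxycarbonyl group. The drawing pairs the ends in one way. C1, the neighbour of the carbon with the trifluoromethyl group, bonds to C2, the carbon with chlorine and the ester; C9 bonds to C5, a carbon with two hydrogens. The product, `COC(=O)[C@@:2]1(Cl)[CH2:5][CH2:9][CH:8]=[C:7](C(F)(F)F)[CH2:1]1`, has one new ring of six carbons. Its one double bond is C8-C7, which carries the trifluoromethyl group at C7 and a hydrogen at C8. C2 is now a ring carbon bearing chlorine and the ester group, and it is drawn as a single configuration. At the saddle point of this step the reacting atoms form a ring of six atoms; the arrangement is exo, with methoxycarbonyl as the reference group, and s-cis at the non-reacting carbonyl group on C2. B3LYP-D3(BJ)/def2-SVP for energies, geometries and harmonic frequencies alike, ideal gases at 298.15 K and 1 atm each; in this class two molecules meet at the saddle point, and barriers count from the separated molecules. Zero-point energy, thermal enthalpy and entropy all change on the way up; the first two changes, and minus the temperature times the third, make the electronic barrier a free energy of activation. A correction of +14.4 kcal/mol leads from this step's barrier of 9.3 kcal/mol in electronic energy to 23.7 kcal/mol in free energy. Taken alone the entropy term amounts to +13.5 kcal/mol; joining two freely moving molecules into one unit at the saddle point trades translation and rotation for vibration. 3,917 of this class's steps give a median correction of +15.0 kcal/mol; their middle four fifths span +14.2 kcal/mol to +15.8 kcal/mol; the step told here lies inside that range. To estimate a further step of this class, add 15.0 kcal/mol to its electronic barrier and expect to be within 0.8 kcal/mol, as for at least four in five counted steps. The rule's answer for this step is 24.3 kcal/mol, the calculated barrier 23.7 kcal/mol; they part by 0.6 kcal/mol: inside the margin. With the geometries unchanged, a better level, ωB97M-V/def2-TZVP, gives this step an electronic barrier of 16.3 kcal/mol.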